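Exam question: which bonds change in `C1C[N+:4]([O-:7])=[CH:6]C1.CC/[CH:8]=[N:1]/C>>CC[C@@H:8]1[C@H:6]2CCC[N:4]2[O:7][N:1]1C`, in what sequence, and how high is the barrier?

The ring of five atoms in which the bonds change runs C6, N4, O7, N1, C8. Partner A is `[O-:7][N+:4]1=[CH:6]CCC1`, which bears N4, C6 and O7, and partner B is `CC/[CH:8]=[N:1]/C`, which bears N1 and C8. As drawn, from left to right, this step is a 1,3-dipolar cycloaddition of a nitrone to an imine. This way round is one of two ways in which these two partners could add; calculation alone does not settle which way such partners take in an experiment. Partner A is a five-membered ring as drawn. C6 and N4 are members of that ring, and C6 bears one hydrogen. In partner B, C8 bears an ethyl group and one hydrogen, and N1 bears a methyl group. Two bonds form, C6-C8 and O7-N1. C6-N4 and C8-N1 each drop to a single bond. O7-N4 is drawn single on both sides.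

In what comes next, bond orders are Wiberg bond orders in the IAO basis and charges are IAO charges, at B3LYP-D3(BJ)/def2-SVP. Do these changes happen in one stage? Which new bond has come further at the saddle point? Which partner gives up charge?

The optimised saddle point has 1.86 Å for C6-C8 and 2.17 Å for O7-N1 at the transition state. The ring closes with C6-C8 at 1.57 Å at the product end of the path and O7-N1 at 1.45 Å. The structure has a single imaginary frequency of 389i cm-1. The bond order of O7-N1 at the transition state, 0.35, is smaller than that of C6-C8, 0.59. The three other ring bonds stand at C6-N4 with a bond order of 1.19 at the transition state, C8-N1 with a bond order of 1.38 and O7-N4 with a bond order of 1.31. On the way to the product, C6-C8 has covered 62% of the way to its product bond order, and O7-N1 has covered 37% of the way to its product bond order. The two forming bonds have made 50% of their change in bond order on average, and the transition state is central. The step runs with a synchronicity of 0.75 at the transition state. Along the path the bonds change in one stage, and along the path C6-C8 changes before O7-N1. As for the charge, partner A has given up 0.10 e of charge at the transition state, and partner B has taken up 0.10 e of charge at the transition state.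

How high is the climb? The setting, unless another is named: enthalpy, ωB97M-V/def2-TZVP//B3LYP-D3(BJ)/def2-SVP, the gas phase, with a barrier measured from the complex of the two partners. The calculation gives a 33.2 kcal/mol barrier at ωB97M-V/def2-TZVP//B3LYP-D3(BJ)/def2-SVP in the gas phase, in enthalpy, above the complex of the two partners. Where does the step end? The path closes on a 10.4 kcal/mol reaction energy at ωB97M-V/def2-TZVP//B3LYP-D3(BJ)/def2-SVP in the gas phase, in enthalpy, between the minima at the two ends of the path.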